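A: Start with what is drawn. The reactant is `C=C(C)[C:5](=C)[N:6](O)[C-:4]=[NH2+]`. N6 carries three things: a hydroxyl group, the carbon C5, and the carbon C4. C4 is drawn with a negative formal charge and a double bond to a positively charged amino nitrogen.

B: And C5?

A: C5 is the inner carbon of a branched diene. It bears its own terminal methylene group, and its other neighbour is a carbon that holds a methyl group and a second methylene group.

B: Now the product.

A: The product is `C=C(C)[C:5](=C)/[C:4](N)=[N:6]/O`. The diene unit is untouched. N6 still holds its hydroxyl group, and C4 still holds its amino nitrogen, now drawn neutral and singly bonded. Between C4 and N6 a double bond is drawn, and the formal charges are gone.

B: Then the bond list is short.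

A: Two entries. C4-C5 forms. C5-N6 breaks. C5 moves from N6 to the neighbouring C4, so the three reacting atoms make a three-membered ring at the transition state.

B: Here are my questions. Where on the path does the transition state lie? How long are the two changing bonds there? How high is the barrier? Does the migration pass through anything on the way, or is it a single event?

A: Take the conventions beforehand. For bonding, by bond order is meant the Wiberg bond order in the IAO basis. For energies, energies are given in electronic energy at B3LYP-D3(BJ)/def2-SVP in the gas phase, unless something else is named, and a barrier is counted from the minimum at the reactant end of the path.

B: Begin with the shape of the path.

A: On that point, the path runs in one stage.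

B: Then the top. What do the two bonds at C5 look like there?

A: The migrating carbon is held by both neighbours: at 47% of the stretch of the path in which the bonds change the electronic energy at B3LYP-D3(BJ)/def2-SVP in the gas phase is 40.6 kcal/mol above the minimum at the reactant end of the path, with C4-C5 at 1.79 Å (bond order 0.50), C5-N6 at 1.72 Å (0.58).

B: Is that point the transition state itself?

A: Yes, the transition state comes at 47% of the stretch of the path in which the bonds change. And judged by how far the bond changes have come, the transition state is central.

B: I also asked how the two bond changes are placed along the stretch.

A: For the new bond, C4-C5 is half changed at 48% of the stretch of the path in which the bonds change. For the old one, C5-N6 is half changed at 52% of that stretch.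

B: I will leave those two statements as they stand. Move on past the top. What I want to see next is the distance of C5 from the nitrogen it is leaving, and the energy at that stage.

A: On the product side, at 77% of the stretch of the path in which the bonds change the electronic energy at B3LYP-D3(BJ)/def2-SVP in the gas phase is 22.1 kcal/mol above the minimum at the reactant end of the path, with C4-C5 at 1.58 Å (bond order 0.89), C5-N6 at 1.97 Å (0.16).

B: That leaves the height of the climb, stated as a barrier.

A: With the path's own method the calculation gives a barrier of 40.6 kcal/mol in electronic energy above the minimum at the reactant end of the path at B3LYP-D3(BJ)/def2-SVP in the gas phase.

B: And is there a second energy evaluation on the same geometries?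

A: There is, and it gives a barrier of 40.9 kcal/mol in electronic energy above the minimum at the reactant end of the path at ωB97M-V/def2-TZVP//B3LYP-D3(BJ)/def2-SVP in the gas phase.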